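Question: for the rearrangement `C[C@@:2](N)([O:5]N)[CH2:1][CH2:8]N>>C[C@:2](N)([CH2:8]N)[CH2:1][O:5]N`, how high is the barrier, how long are the two bonds to oxygen at the saddle point, and where along the change does the saddle point lie?

The forecaster could see the two drawn structures, the list of bonds that change, and the method that was to be applied. It could see no energy, no optimised geometry and no bond order. The reactant `C[C@:2](N)([CH2:1][CH2:8]N)[O:5]N` carries on C2 a methyl group, an amino group, the aminooxy group through O5, and the methylene C1, which in turn bears the aminomethyl carbon C8. In the product `C[C@:2](N)([CH2:8]N)[CH2:1][O:5]N` two groups have traded places. C2-O5 breaks and C1-O5 forms, which takes the oxygen from the fully substituted carbon to the methylene. C1-C8 breaks and C2-C8 forms, which takes the aminomethyl group the opposite way. Nothing is added and nothing leaves, and the four reacting atoms form a ring of four atoms at the transition state.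

The forecaster reasoned that both migrating atoms are heavy atoms, so that no small bridging partner would ease the exchange. It reasoned that the old bonds would have to be given up while their replacements were still incomplete, and that overlap in the four-centre arrangement should be poor. It thought the nitrogen lone pairs might give some relief, but it expected that relief to take only a slice off the cost. The forecaster judged the overall change to be without thermodynamic bias toward either side, and it therefore expected a central transition state. For the oxygen it pictured a roughly symmetric bridge. The forming bond to C1 was expected to be slightly the longer of the two, since the forecaster thought the substituted C2 would keep its grip on the oxygen.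

Now the calculation, geometry before energy. In the reactant minimum the optimised structure has a C2-O5 distance of 1.46 Å at the reactant end of the path, and the carbon-carbon bond that must go shows a C1-C8 distance of 1.54 Å. At the saddle point the new contact of the oxygen appears as a C1-O5 distance of 2.07 Å at the transition state. On this length, the forecast of 1.95 Å for C1-O5 came out 0.12 Å too short, which counts as a hit. The old contact of the same oxygen is found as a C2-O5 distance of 2.45 Å. The forecast of 1.90 Å for C2-O5 came out 0.55 Å too short. The bridge is thus less symmetric than pictured, and the guess that C1-O5 would be the longer bond did not hold. The carbon migration is seen in a C1-C8 distance of 2.15 Å and a C2-C8 distance of 2.35 Å.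

How the oxygen is placed between its two carbons can also be asked of the electron distribution; the charges are IAO charges and the bond orders are of Wiberg's kind, in the IAO basis, at B3LYP-D3(BJ)/def2-SVP. The oxygen carries -0.37 e on O5 at the reactant end of the path and -0.62 e on O5 at the transition state. Its former partner carries 0.34 e on C2 at the reactant end of the path and 0.25 e on C2 at the transition state. For the two breaking bonds, the bond order of C1-C8 at the transition state, 0.36, is larger than that of C2-O5, 0.08. For the two forming bonds, the bond order of C2-C8 at the transition state, 0.21, is smaller than that of C1-O5, 0.27. As for the sequence at the oxygen, along the path C2-O5 changes before C1-O5, and the path runs in one stage.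

The cost comes next. As a convention, unless something else is named, an energy here is an electronic energy at M06-2X/def2-TZVP on geometries from B3LYP-D3(BJ)/def2-SVP in the gas phase, and a barrier is counted from the minimum at the reactant end of the path. The climb to the saddle point comes out as a 93.7 kcal/mol barrier in electronic energy above the minimum at the reactant end of the path at M06-2X/def2-TZVP//B3LYP-D3(BJ)/def2-SVP in the gas phase. The blind forecast of 55.0 kcal/mol for the barrier in electronic energy above the minimum at the reactant end of the path at M06-2X/def2-TZVP//B3LYP-D3(BJ)/def2-SVP in the gas phase came out 38.7 kcal/mol too low. The two minima are separated by a 7.3 kcal/mol reaction energy in electronic energy between the minima at the two ends of the path at M06-2X/def2-TZVP//B3LYP-D3(BJ)/def2-SVP in the gas phase. At this level the change is uphill, whereas the forecaster had expected no bias toward either side.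

What remains is the position of the saddle point along the change. Bond by bond, C2-O5 stands at 94% of its change in bond order at the transition state, and C1-C8 stands at 64% of its change in bond order. On the forming side, C1-O5 stands at 26% of its change in bond order, and C2-C8 stands at 22% of its change in bond order. Over the whole set, the four forming and breaking bonds have made 52% of their change in bond order on average. Regarding the position, the blind forecast that the transition state would be central holds: the transition state is central.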